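Study notes, one step, for later. The groups first: in `CC(=O)[N-:8][N+:6](C)=[CH2:1]` an acetyl group sits on N8, a methyl group sits on N6, and C1 is a methylene end carrying two hydrogens. As drawn, N8 bears a formal minus charge, N6 bears a formal plus charge, and N6 is double-bonded to C1, so this partner offers a chain of three atoms, N8, N6 and C1. The carbonyl of the acetyl group stands directly next to N8. The other partner, `CS[C:5]#[CH:4]`, is a terminal alkyne: C4 carries one hydrogen, C5 carries a methylthio group, and C4-C5 is a triple bond. The sulfur stands directly on one of the two alkyne carbons, and the other carbon has nothing on it but its hydrogen.

Now the other side of the arrow: `CS[C:5]1=[CH:4][CH2:1][N:6](C)[N:8]1C(C)=O`. Reading it atom by atom, the ring runs C5, C4, C1, N6, N8 and back to C5, five atoms in all, three from the chain and two from the alkyne. C1-C4 forms and N8-C5 forms, in the same step, so two bonds form and a ring closes. C1-N6 drops to a single bond, and C4-C5 drops to a double bond, the one double bond inside the ring. The nitrogen-nitrogen bond stays single as drawn, and neither nitrogen bears a formal charge in the product. All three substituents stay where they were: the acetyl group on N8, the methyl group on N6, the methylthio group on C5. That fixes the orientation of the drawn product: the sulfur-bearing end of the alkyne is bonded to the acetyl-bearing nitrogen, and the hydrogen-bearing end is bonded to the methylene carbon. C1 is now a ring methylene between C4 and N6, and C4 keeps its hydrogen.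

Each number in a solvent rests on single points at the gas-phase geometries, in electronic energy at B3LYP-D3(BJ)/def2-SVP, and is set against the gas phase; the barrier is counted from the complex of the two partners; up to 0.5 kcal/mol counts as about the same. The calculation gives a barrier of 9.9 kcal/mol in the gas phase. The conductor-like model raises the barrier by 0.9 kcal/mol in acetonitrile and raises it by 0.5 kcal/mol in toluene: the second counts as about the same as in the gas phase. SMD raises the barrier by 0.7 kcal/mol in acetonitrile and raises it by 0.1 kcal/mol in toluene: the second counts as about the same as in the gas phase. For each solvent the two continuum models, the conductor-like one and SMD, give barriers within 0.5 kcal/mol of each other. The charges are IAO charges. The labelled atoms are C1, N6 and N8 of the three-atom chain and C4 and C5 of the alkyne: C1-C4 and N8-C5 form, C1-N6 drops to a single bond, and C4-C5 drops to a double bond. Signs aside, the labelled atoms bear 0.14 e less charge at the transition state than at the reactant end of the path. In every 100 steps computed alike whose labelled atoms bear over 0.10 e less charge, signs aside, at the transition state, acetonitrile in the conductor-like model lowers the barrier in 31, raises it in 33 and leaves it about the same in 36: this step belongs to the 33 with the higher barrier; in SMD acetonitrile raises this step's barrier.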